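`c1coc([C+]([CH:5]=[CH2:9])[CH:1]=[CH2:4])c1>>c1coc(C2=[CH:1][CH2:4][CH2:9][CH+:5]2)c1`

`CC(C)(C)[C+]([CH:5]=[CH2:9])[CH:1]=[CH2:4]>>CC(C)(C)C1=[CH:1][CH2:4][CH2:9][CH+:5]1`

The two reactions shown share their class: either one, taken from left to right as drawn, is a 4 pi electrocyclic ring closure of a pentadienyl cation.

Both the 2-furyl member and the tert-butyl member are built on one carbon chain with the same labels, running C4, C1, an unlabelled central carbon, C5, C9. On the left-hand side of each reaction this chain is open: the central carbon carries the formal positive charge and two vinyl arms, one with the double bond C1-C4 and the other with the double bond C9-C5. The right-hand side of each reaction holds a ring of five carbon atoms. The bond present on the right-hand side and absent on the left-hand side is C9-C4, which forms and closes this ring. C1-C4 drops to a single bond, and C9-C5 drops to a single bond. On the right-hand side the central carbon has a double bond to C1, and the formal positive charge stands on C5. The one group that is changed is the substituent on the central carbon: a furan ring joined through the carbon next to its oxygen in the 2-furyl member, a tert-butyl group in the tert-butyl member. On both sides this group sits on the central carbon, next to C1 and C5. C4 and C9 stand two bonds from that carbon.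

Structures are not part of the comparison: reactants and products are those of B3LYP-D3(BJ)/def2-SVP, and so are the harmonic frequencies; which member has the lower, that is the more negative, reaction energy is said only for differences above 1.0 kcal/mol; what is compared throughout is the reaction energy at B3LYP-D3(BJ)/def2-SVP in the gas phase; right-hand side less left-hand side, taken between the reactant and the product, each at its lowest located minimum: that is either member's reaction energy; the conditions behind a free energy are an ideal gas at 1 atm for each molecule, and 298.15 K.

The reaction energies in electronic energy are -2.9 kcal/mol (the 2-furyl member) and -19.5 kcal/mol (the tert-butyl member): the tert-butyl member is lower in reaction energy by 16.6 kcal/mol.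

In free energy the reaction energy of the 2-furyl member is -2.5 kcal/mol and that of the tert-butyl member -18.4 kcal/mol: a difference of 15.9 kcal/mol, and the tert-butyl member lies lower.

On paper, the tert-butyl member's reaction forwards and the 2-furyl member's backwards add up to an exchange, whose energy is the tert-butyl member's reaction energy less the 2-furyl member's.

The 2-furyl member's reaction energy shifts by +0.4 kcal/mol between electronic energy and free energy; the tert-butyl member's shifts by +1.1 kcal/mol; the difference between the two changes by 0.7 kcal/mol, from -16.6 kcal/mol to -15.9 kcal/mol.

For this class the count runs over 46 pairs, which draw on 33 reactions: this change of the kind of energy shifts a reaction energy by 1.1 kcal/mol and the difference within a pair by 0.5 kcal/mol, median sizes; in eight pairs out of ten the difference changes by at most 1.1 kcal/mol; ranking is possible in electronic energy for 44 pairs: in free energy the ranking comes out the same in 43, opposite in none, too close to call in 1; the pairs counted for the class include this pair.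

For a pair of the class that was not counted, the difference in electronic energy is kept as the estimate in free energy, with 1.1 kcal/mol either way covering eight cases out of ten; the lower member stays the lower in 43 of 44 pairs that can be ranked; for a single reaction energy the median shift is 1.1 kcal/mol: at least twice a difference's 0.5 kcal/mol; what is measured is the change of the kind of energy, not the error of the harmonic treatment.

Carried over unchanged, this pair's difference would be off by 0.7 kcal/mol, within the 1.1 kcal/mol allowed; in electronic energy as in free energy, the lower reaction energy belongs to the tert-butyl member.

How often such an estimate holds was counted on some computed cases of the class; for further cases it may hold less often.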